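How high is the barrier between the substrate and the acrylonitrile in this step?

Written out, the step is `n1c(C[C@@H]([CH2:8])c2ccc(Cl)cc2)[nH]c2cc(cc(c21)Cl)Cl.C(#N)[CH:4]=[CH2:5]>>[nH]1c(C[C@@H]([CH2:8][CH2:5][CH:4]C#N)c2ccc(Cl)cc2)nc2c(Cl)cc(Cl)cc21`. The drawing shows an attack of a carbon radical on an alkene that carries an acceptor group.

Which bonds change? Between the two sides, C8-C5 forms and C5-C4 turns into a single bond. Nothing is drawn as breaking.

Which groups sit on the reacting atoms? In the substrate, C8 is a methylene carbon that bears the unpaired electron. It hangs on the stereocentre, which carries the chlorophenyl ring and a methylene link to the fused ring system with its two chlorine atoms. In the acrylonitrile, C5 is the terminal methylene of the alkene and C4 bears the cyano group. In the product, the unpaired electron stands on C4, beside the cyano group.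

What does the transition state look like at the two bonds in question? The computed structure shows a C8-C5 distance of 2.33 Å at the saddle point and C5-C4 measuring 1.35 Å at the saddle.

How do the two drawn sides compare with that? The alkene on the left shows C5-C4 at 1.33 Å at the path's reactant end. The product on the right shows C8-C5 at 1.54 Å at the path's product end beside C5-C4 of length 1.50 Å at the product end of the path.

Now the energies. The structures and energies stem from a neural network potential named OrbMol v2. For what comes next, gas-phase electronic energy is meant, counted from the two partners' complex.

The opening question now has its answer: the step faces a 6.0 kcal/mol barrier. One arrangement and conformer of the partners was followed, and a lower one may exist.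

And where does the step finish, with the unpaired electron on C4? The calculation closes it with a -31.2 kcal/mol reaction energy, from one end of the path to the other. The potential mimics ωB97M-V with def2-TZVPD.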